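Start with what is drawn. The dipole `[CH2:1]=[N+:7]=[N-:8]` has a bare methylene end, C1, a central nitrogen N7 with a formal positive charge, and a terminal nitrogen N8 with a formal negative charge. The alkene `[CH2:4]=[C:6](C)CC` has an unsubstituted methylene carbon, C4, and next to it C6, which carries a methyl and an ethyl group. In the product `CC[C:6]1(C)[CH2:1][N:7]=[N:8][CH2:4]1` a new bond C1-C6 forms and a new bond N8-C4 forms. C6-C4 drops to a single bond and C1-N7 drops to a single bond. The reacting atoms make a ring of five atoms at the transition state.

The forecaster reasoned that the alkene carries no group that would speed up the addition. It thought that the two alkyl groups on C6 might help a little as donors, but that they would also get in the way of the carbon-carbon bond. For the energy of reaction, the forecaster argued that two pi bonds are traded for two sigma bonds and that the charge separation of the dipole is relieved. It expected the new quaternary carbon to take back a small part of that release.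

A word on conventions: energies are given in electronic energy at ωB97M-V/def2-TZVP//B3LYP-D3(BJ)/def2-SVP in the gas phase, unless something else is named, and a barrier is counted from the separated molecules. For the height of the saddle point, the blind forecast of 20.0 kcal/mol for the barrier in electronic energy above the separated molecules at ωB97M-V/def2-TZVP//B3LYP-D3(BJ)/def2-SVP in the gas phase came out exactly right, which counts as a hit. On the product side, the blind forecast of -38.0 kcal/mol for the reaction energy in electronic energy between the separate, relaxed molecules of the two sides at ωB97M-V/def2-TZVP//B3LYP-D3(BJ)/def2-SVP in the gas phase came out 1.3 kcal/mol too low, which counts as a hit.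

That barrier is one of several for the same saddle point. Going through the kinds of energy, going from electronic energy to electronic energy with zero-point energy at B3LYP-D3(BJ)/def2-SVP in the gas phase raises the barrier, counted from the separated molecules, by 1.8 kcal/mol. With the thermal terms, going from electronic energy to enthalpy at B3LYP-D3(BJ)/def2-SVP in the gas phase moves the barrier, counted from the separated molecules, by 0.9 kcal/mol, which counts as about the same. The next step on the ladder is free energy, where the calculation gives a barrier of 33.5 kcal/mol in free energy (harmonic, 1 atm) above the separated molecules at ωB97M-V/def2-TZVP//B3LYP-D3(BJ)/def2-SVP in the gas phase. At the other standard state it comes to a barrier of 31.6 kcal/mol in free energy (harmonic, 1 M) above the separated molecules at ωB97M-V/def2-TZVP//B3LYP-D3(BJ)/def2-SVP in the gas phase.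

The treatment of low modes after Grimme lets each vibration's entropy lie between that of a harmonic oscillator and that of a free rotor, closer to the rotor the softer the vibration is, while zero-point energy and enthalpy stay harmonic. Handled this way, the addition has a barrier of 33.7 kcal/mol in free energy (low modes after Grimme, 1 atm) above the separated molecules at ωB97M-V/def2-TZVP//B3LYP-D3(BJ)/def2-SVP in the gas phase.

Last comes the level of theory: on the geometries optimised at B3LYP-D3(BJ)/def2-SVP, the saddle point's and those of the minima on both sides, the barrier in electronic energy above the separated molecules in the gas phase comes to 16.3 kcal/mol at B3LYP-D3(BJ)/def2-SVP, 21.0 kcal/mol at B3LYP/6-31G(d), 14.3 kcal/mol at B3LYP-D3(BJ)/6-31G(d), 17.5 kcal/mol at PBE0-D3(BJ)/def2-TZVP and 20.0 kcal/mol at ωB97M-V/def2-TZVP.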